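Take the two molecules as drawn and read off which groups sit on the atoms that react: `C=C[C:4]#[N+:5][O-:6].C/[CH:3]=[N:9]/c1ccc(F)cc1>>C=C[C:4]1=[N:5][O:6][C@H:3](C)[N:9]1c1ccc(F)cc1`. The step drawn here, read from left to right, is a 1,3-dipolar cycloaddition of a nitrile oxide to an imine.

Start with the nitrile oxide, `C=C[C:4]#[N+:5][O-:6]`. What sits on its carbon? C4 bears a vinyl group, a two-carbon unit with a methylene end, and a triple bond joins C4 to N5. N5 carries the formal positive charge. O6 is bonded to N5 alone and carries the formal negative charge. So you have three reacting atoms in a row, C4, N5 and O6, with the vinyl group on the carbon end.

Now the imine, `C/[CH:3]=[N:9]/c1ccc(F)cc1`. What does its double bond carry? C3 bears a methyl group and one hydrogen. N9 bears a phenyl ring with a fluorine para to the nitrogen. The methyl group and this aryl group are drawn on opposite sides of the double bond between C3 and N9.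

Which atom pairs with which? Compare the two sides of the drawing and you can see it: the carbon end of the nitrile oxide meets the imine nitrogen, and the oxygen end meets the imine carbon. C4-N9 forms and O6-C3 forms, so there are two new bonds, and nothing drawn breaks. And the old multiple bonds? C4-N5 drops to a double bond, and N9-C3 drops to a single bond. N5-O6 is drawn as a single bond on both sides.

The product, `C=C[C:4]1=[N:5][O:6][C@H:3](C)[N:9]1c1ccc(F)cc1`, holds a new five-membered ring of C4, N5, O6, C3 and N9, and both formal charges are gone. C4 keeps the vinyl group and N9 keeps the aryl group. C3, now bonded to O6 and N9 beside its methyl group and hydrogen, is a stereocentre, drawn in one configuration.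

Counted from the separated molecules; in this class two molecules meet at the saddle point; all at B3LYP-D3(BJ)/def2-SVP in the gas phase, the geometries and harmonic frequencies too. Added here is the change in zero-point energy, the energy that a molecule's vibrations keep even at absolute zero. In electronic energy 3.8 kcal/mol, with zero-point energy 4.8 kcal/mol: this reaction's correction comes to +1.0 kcal/mol. In the 57 reactions counted for this class the median correction is +0.8 kcal/mol, four in five from +0.5 kcal/mol to +1.4 kcal/mol. What to try on a further reaction of the class: add 0.8 kcal/mol, allow a margin of 0.6 kcal/mol; at least four cases in five stayed inside that. 3.8 kcal/mol plus 0.8 kcal/mol makes 4.6 kcal/mol; computed: 4.8 kcal/mol; the gap, 0.2 kcal/mol, lies inside the margin.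

How often such an estimate holds was counted on some computed cases of the class; for further cases it may hold less often.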